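Which bonds have to be broken and which made in `Fc1ccccc1[C@H:9]1[CH:1]=[CH:3][CH2:2][N:8]=[N:6]1>>Fc1ccccc1/[CH:9]=[CH:1]/[CH:3]=[CH2:2].[N:8]#[N:6]`? The two that break are C9-N6 and C2-N8, the two links that tie the nitrogen pair into the ring. The remaining changes are changes of order between atoms already bonded: C9-C1 rises to a double bond, C3-C2 rises to a double bond, N8-N6 rises to a triple bond, and C1-C3 drops to a single bond. No pair of atoms that stands apart in the reactant is joined in the products.

The step drawn here, read from left to right, is a retro-Diels-Alder loss of dinitrogen from a 3,6-dihydropyridazine to a diene.

What stands on each side of the arrow? The reactant `Fc1ccccc1[C@H]1C=CCN=N1` is a six-membered ring of four carbons and two nitrogens, with one fluorinated benzene ring as its substituent. Inside the six-membered ring are two double bonds, one between two carbons and one between the two nitrogens. The products are two separate molecules, the open-chain diene `C=C/C=C/c1ccccc1F` and dinitrogen `N#N`. All of these are neutral, with no formal charge on any atom.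

What do the carbons of the chain carry? C9 is the substituted end. In the reactant it is bonded to a hydrogen, the fluorophenyl group, C1 and N6, and it is a stereocentre as drawn. The fluorine stands on the benzene ring carbon adjacent to the one attached to C9. In the diene the same group stays on C9. C2 is the other end: a methylene group between C3 and N8 in the reactant, and a terminal methylene group in the diene. C1 and C3 each carry one hydrogen on both sides of the arrow.

And the nitrogens? N6 and N8 carry neither hydrogen nor substituent. Each is bonded to the other and to one ring carbon, N6 to C9 and N8 to C2. In the products each is bonded to the other alone. The two breaking bonds therefore differ at their carbon ends: C9-N6 starts from a carbon bearing the aryl group and a hydrogen, C2-N8 from a carbon bearing two hydrogens.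

Counted from the minimum at the reactant end of the path, the energies are electronic, at B3LYP-D3(BJ)/def2-SVP in the gas phase; how far a bond has come is measured by the share made of its change in Wiberg bond order from end to end of the path. 6.0 kcal/mol is the barrier, -36.6 kcal/mol the reaction energy. The saddle point has C9-N6 at 1.91 Å (bond order 0.54) and C2-N8 at 1.69 Å (bond order 0.71).

At the saddle point the two breaking bonds have come 34% of their way on the mean; its class, 274 steps computed alike, has a median of 38%, with eight of ten from 35% to 41%: this step lies at the lower edge of that span, within a point of its end. Of these steps the half with a reaction energy of -31.5 kcal/mol or under has its saddle points at a median of 38%, the other half at 39%: within a point of each other: in this class the two halves do not part; this step is of the more downhill half. Beside two other classes computed alike, from the most downhill on, each with its median reaction energy and the median of how far the bonds have come at its saddle points: this step's class, 274 steps: -31.5 kcal/mol, 38%; a retro-Diels-Alder loss of an alkene from a bicyclooctadiene to an arene, 43 steps: -10.3 kcal/mol, 50%; a loss of dihydrogen from a five-membered ring (a 1,4-elimination across the ring), 128 steps: +10.1 kcal/mol, 47%. Within 3 points of the median of this step's class: there lie eight of ten or more of its steps, and so much a next step of the class has to allow for.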